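One bond forms and one breaks in `COc1cccc([C@@H:3]([CH:6]=[CH2:2])[O:7][C:1]#[N:4])c1>>COc1cccc(/[CH:3]=[CH:6]\[CH2:2][N:4]=[C:1]=[O:7])c1`: N4-C2 forms and O7-C3 breaks. The reactant is an allylic cyanate. C3 carries one hydrogen, an aryl ring with a methoxy group meta to the point of attachment, the vinyl unit C6-C2, and O7. O7 links C3 to C1, and C1 ends in a triple bond to N4. Reading along the chain gives N4, C1, O7, C3, C6, C2: six atoms in an open line, and its two ends are the atoms that become bonded, the terminal nitrogen and the methylene end of the vinyl unit. O7 is then bonded to C1 alone and N4 links C1 to C2, so the cyanate group has become an isocyanate group, with C1 as the middle atom. Valence settles the remaining bonds. C1-O7 rises to a double bond and N4-C1 drops to a double bond. C3-C6 rises to a double bond and C6-C2 drops to a single bond. C2 is now a methylene group bonded to N4 and C6, and C3 is an alkene carbon still bonded to the aryl ring. C3 is a stereocentre in the reactant, and the product has no stereocentre; its alkene is drawn Z, with the aryl ring and C2 on the same side. No hydrogen changes its carbon, and the methoxy group and the aryl ring stand outside the bonds that change. At the saddle point the reacting atoms form a ring of six atoms: C3, C6, C2, N4, C1 and O7. How high is the barrier of this step? Each number in a solvent rests on single points at the gas-phase geometries, in electronic energy at B3LYP-D3(BJ)/def2-SVP, and is set against the gas phase; the barrier is counted from the minimum at the reactant end of the path; up to 0.5 kcal/mol counts as about the same. For this rearrangement the calculation finds a barrier of 12.9 kcal/mol in the gas phase. In acetonitrile the conductor-like model lowers the barrier by 3.0 kcal/mol and SMD lowers it by 3.5 kcal/mol. In toluene the conductor-like model lowers the barrier by 1.5 kcal/mol and SMD lowers it by 1.9 kcal/mol. In the conductor-like model the barrier comes out 1.5 kcal/mol lower in acetonitrile than in toluene. Charges are IAO charges. The labelled atoms are, as drawn, C1, C2, C3, C6, N4 and O7, and at them N4-C2 forms, O7-C3 breaks, C1-O7 and C3-C6 rise to double bonds, N4-C1 drops to a double bond and C6-C2 drops to a single bond. The labelled atoms bear 0.11 e more charge, whatever its sign, at the transition state than at the reactant end of the path. Take 100 steps computed alike whose labelled atoms bear over 0.10 e more charge, signs aside, at the transition state: acetonitrile in the conductor-like model lowers the barrier in 73 of them, leaves it about the same in 20 and raises it in 7; this step is among the 73 with the lower barrier; in SMD acetonitrile lowers this step's barrier.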